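The problem as set: for the rearrangement `[H]/N=[C:8](\C)[CH2:9][C@@H:6]1C[NH:7]1>>[H]/N=[C:8](\C)[NH:7]C[CH:6]=[CH2:9]`, how high is the barrier, and how long are C8-C9, N7-C6 and N7-C8 at the transition state? The convention of the answer is as follows: energies are given in electronic energy at B3LYP-D3/TZVP in the gas phase, unless something else is named, and a barrier is counted from the reactant as the data set optimised it on its own. The saddle point and the energies, at B3LYP-D3/TZVP, come from the RGD1 data set, which assigned the saddle point to this reaction with a trained classifier and reports no path followed from it at a DFT level; ours, on the data set's geometries, are the bond orders and charges, at B3LYP-D3(BJ)/def2-SVP. The data set lists this step in the opposite direction: the side told here as the reactant is the one that it lists as the product, and the barrier told here is counted from the data set's own energies of the saddle point and of that side.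

The solution begins with the drawn structures. The reactant `[H]/N=[C:8](\C)[CH2:9][C@@H:6]1C[NH:7]1` holds a small ring of two carbons and the nitrogen N7. One ring carbon, C6, carries the methylene carbon C9, and C9 is bonded to C8, the carbon of the imine group, which also bears a methyl group. In the product `[H]/N=[C:8](\C)[NH:7]C[CH:6]=[CH2:9]` this small ring is gone. N7 is bonded to C8 and keeps its bond to the other former ring carbon, while C6 and C9 make up a terminal alkene. Three bonds therefore change as drawn: C8-C9 breaks, N7-C6 breaks, and N7-C8 forms. The bond C6-C9 rises to a double bond. The four reacting atoms, N7, C6, C9 and C8, make a ring of four atoms at the transition state, and the product side is one molecule.

What remains to be asked is how high such a four-membered saddle point lies and how the three bonds stand in it. From the structures alone, the forecaster reasoned that opening the small ring should cost little energy. It reasoned that the lone pair on N7 should be well placed to add to C8, and that the new bond to nitrogen should be stronger than the carbon-carbon bond given up. Against this, the forecaster argued that a four-centre arrangement should be tight, with poor overlap, and that charge separation would find no help without a solvent. On the geometry, the forecaster pictured ring opening as the driving event, so N7-C6 was expected to be strongly stretched at the saddle point. The forecaster thought that the addition of N7 to C8 would stand somewhat further back, with a distance well above that of a finished bond.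

For the height of the saddle point the calculation gives a 64.1 kcal/mol barrier in electronic energy at B3LYP-D3/TZVP in the gas phase (above the reactant as the data set optimised it on its own). On the barrier: the blind forecast of 42.0 kcal/mol for the barrier in electronic energy at B3LYP-D3/TZVP in the gas phase (above the reactant as the data set optimised it on its own) came out 22.1 kcal/mol too low. For the balance of the two sides the calculation gives a reaction energy in electronic energy at B3LYP-D3/TZVP in the gas phase (between the molecules of the two sides, each as the data set optimised it on its own) that comes to -19.9 kcal/mol. The back reaction faces an 84.0 kcal/mol reverse barrier in electronic energy at B3LYP-D3/TZVP in the gas phase (above the product as the data set optimised it on its own).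

The geometry comes next. For the ring bond that is given up the calculation gives an N7-C6 distance of 1.64 Å at the transition state. On this distance: the forecast of 2.05 Å for N7-C6 came out 0.41 Å too long. For the new bond to nitrogen the calculation gives an N7-C8 distance of 1.55 Å. On this distance: the forecast of 1.85 Å for N7-C8 came out 0.30 Å too long. The two bonds of N7 can be set side by side: N7-C6 at the transition state, 1.64 Å, is longer than N7-C8, 1.55 Å. The carbon-carbon bond that is given up shows a C8-C9 distance of 1.91 Å at the transition state.

How far has each bond changed in this one picture? A word on terms: by bond order is meant the Wiberg bond order in the IAO basis, by charge the IAO charge, at B3LYP-D3(BJ)/def2-SVP on the data set's geometries. The calculation gives an N7-C8 bond order of 0.81 at the transition state and an N7-C6 bond order of 0.69. Expressed as shares of the whole change, N7-C8 has made 69% of its change in bond order, and N7-C6 has made 30% of its change in bond order. On these two bonds of N7: at the transition state, N7-C6 is less advanced than N7-C8. The forecaster's guess that the addition of N7 to C8 would stand further back than the ring opening did not hold. For the carbon-carbon bond, C8-C9 has made 44% of its change in bond order at the transition state, and at the transition state, N7-C8 is further along than C8-C9. The bond that becomes the alkene shows a C6-C9 bond order of 1.14 at the transition state. Over the three bonds, on average the three forming and breaking bonds stand at 48% of their change in bond order, and the saddle point is central. The charges at the four-membered ring include C8 with a charge of 0.26 e at the transition state and C9 with a charge of -0.42 e.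

The answer: a barrier of 64.1 kcal/mol in electronic energy at B3LYP-D3/TZVP in the gas phase (above the reactant as the data set optimised it on its own); C8-C9 at 1.91 Å and N7-C6 at 1.64 Å and N7-C8 at 1.55 Å at the transition state.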